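What sits on the reacting atoms? The reaction as drawn is `CC(=O)/[CH:6]=[N+:7](/C)[O-:3].COC(OC)[C:2]#[CH:1]>>COC(OC)[C:2]1=[CH:1][O:3][N:7](C)[C@@H:6]1C(C)=O`. C6 carries an acetyl group and one hydrogen and is double-bonded to N7, which bears a methyl group and the oxygen O3. In the other partner, C2 bears the dimethoxymethyl group, while C1 is the terminal alkyne carbon with its hydrogen.

As drawn, from left to right, this step is a 1,3-dipolar cycloaddition of a nitrone to an alkyne.

What has to change? Two bonds form, C6-C2 and O3-C1. C6-N7 drops to a single bond, and C1-C2 drops from a triple to a double bond. The product closes a five-membered ring through O3, N7, C6, C2 and C1.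

How high should the climb be, judging from the structures alone? The forecaster reasoned that the alkyne was an ordinary, unactivated partner and that neither molecule was strongly polarized toward the other. It expected a barrier above that of a typical nitrone-alkene addition, since alkynes should be poorer partners. And where should the step end? The forecaster reasoned that two strong sigma bonds would replace weaker pi bonds, and that the reaction energy should be negative. It expected the lost charge separation of the nitrone and the lost conjugation of the acetyl group to be the main costs, but it was mistaken about the first, since losing charge separation in itself normally lowers the energy.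

Each number needs a frame, and this text keeps to the setting, unless another is named: electronic energy, ωB97M-V/def2-TZVP//B3LYP-D3(BJ)/def2-SVP, the gas phase, with a barrier measured from the separated molecules. The saddle point in question has the acetyl carbonyl group s-trans to the C6-N7 double bond, with the reacting atoms in a ring of five atoms. How high does it stand? The calculation gives a barrier of 8.7 kcal/mol at ωB97M-V/def2-TZVP//B3LYP-D3(BJ)/def2-SVP in the gas phase, in electronic energy, above the separated molecules. The blind forecast of 19.5 kcal/mol for the barrier in electronic energy above the separated molecules at ωB97M-V/def2-TZVP//B3LYP-D3(BJ)/def2-SVP in the gas phase lies 10.8 kcal/mol over the calculated value.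

From where is that climb counted? The partners can also meet in a complex, and from that minimum the path has a barrier of 17.4 kcal/mol at ωB97M-V/def2-TZVP//B3LYP-D3(BJ)/def2-SVP in the gas phase, in electronic energy, above the complex of the two partners.

What happens to the height when other methods are applied to the same structures? On the geometries optimised at B3LYP-D3(BJ)/def2-SVP, the saddle point's and those of the minima on both sides, the barrier in electronic energy above the separated molecules in the gas phase comes to 4.1 kcal/mol at B3LYP-D3(BJ)/def2-SVP, 13.3 kcal/mol at B3LYP/6-31G(d), 5.5 kcal/mol at M06-2X/6-31G(d), 9.9 kcal/mol at ωB97X-D/6-311+G(d,p) and 8.7 kcal/mol at ωB97M-V/def2-TZVP. How far does each method stand from the geometry's own level? Taking them one at a time, in electronic energy in the gas phase, the change from B3LYP-D3(BJ)/def2-SVP to B3LYP/6-31G(d)//B3LYP-D3(BJ)/def2-SVP raises the barrier, counted from the separated molecules, by 9.2 kcal/mol. Next, in electronic energy in the gas phase, the change from B3LYP-D3(BJ)/def2-SVP to M06-2X/6-31G(d)//B3LYP-D3(BJ)/def2-SVP raises the barrier, counted from the separated molecules, by 1.4 kcal/mol. For the third, in electronic energy in the gas phase, the change from B3LYP-D3(BJ)/def2-SVP to ωB97X-D/6-311+G(d,p)//B3LYP-D3(BJ)/def2-SVP raises the barrier, counted from the separated molecules, by 5.8 kcal/mol.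

Does a surrounding medium matter? Going from the gas phase to a conductor-like polarizable continuum model of toluene at B3LYP-D3(BJ)/def2-SVP, in electronic energy, raises the barrier, counted from the separated molecules, by 2.8 kcal/mol, and going from the gas phase to the SMD (solvation model based on density) continuum model of toluene at B3LYP-D3(BJ)/def2-SVP, in electronic energy, raises the barrier, counted from the separated molecules, by 3.1 kcal/mol. Going from the gas phase to a conductor-like polarizable continuum model of acetonitrile at B3LYP-D3(BJ)/def2-SVP, in electronic energy, raises the barrier, counted from the separated molecules, by 5.0 kcal/mol, and going from the gas phase to the SMD (solvation model based on density) continuum model of acetonitrile at B3LYP-D3(BJ)/def2-SVP, in electronic energy, raises the barrier, counted from the separated molecules, by 5.1 kcal/mol.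

Where does the step lead? The calculation finds a -52.5 kcal/mol reaction energy at ωB97M-V/def2-TZVP//B3LYP-D3(BJ)/def2-SVP in the gas phase, in electronic energy, between the separate, relaxed molecules of the two sides. As to the product side, the blind forecast of -36.0 kcal/mol for the reaction energy in electronic energy between the separate, relaxed molecules of the two sides at ωB97M-V/def2-TZVP//B3LYP-D3(BJ)/def2-SVP in the gas phase lies 16.5 kcal/mol over the calculated value. The path itself shows a -43.8 kcal/mol reaction energy at ωB97M-V/def2-TZVP//B3LYP-D3(BJ)/def2-SVP in the gas phase, in electronic energy, between the minima at the two ends of the path. The same ends show a -39.5 kcal/mol reaction energy at B3LYP-D3(BJ)/def2-SVP in the gas phase, in electronic energy, between the minima at the two ends of the path.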